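Read off the structures of `[CH2:4]=[S+:8][O-:5].CN(C)C(=O)C[C:6]#[CH:2]>>CN(C)C(=O)C[C:6]1=[CH:2][O:5][S:8][CH2:4]1`, the alkyne end C2 bears a hydrogen, while C6 bears a methylene group that carries the dimethylamide group. In the other molecule C4 is a methylene end doubly bonded to S8, and S8 also bears O5; the drawing puts a formal positive charge on S8 and a formal negative charge on O5. The step drawn here, read from left to right, is a 1,3-dipolar cycloaddition of a sulfine (a thiocarbonyl oxide) to an alkyne. Partner A is `[CH2:4]=[S+:8][O-:5]`, which bears C4, O5 and S8, and partner B is `[CH:2]#[C:6]CC(=O)N(C)C`, which bears C2 and C6.

Two bonds form, C4-C6 and O5-C2, and they close a ring of five atoms: C2, C6, C4, S8 and O5. As drawn, C4-S8 drops to a single bond, and C6-C2 goes from a triple to a double bond. Three questions stand open from the drawing. How far have the new bonds come at the saddle point? Which partner gives up electrons? What does it cost to bend each partner into shape?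

Bond orders are Wiberg bond orders in the IAO basis and charges are IAO charges, at B3LYP-D3(BJ)/def2-SVP. The optimised structure has C4-C6 at 2.20 Å and O5-C2 at 2.15 Å at the transition state. The finished ring has C4-C6 measuring 1.52 Å at the product end of the path and O5-C2 measuring 1.35 Å. The bond order of C4-C6 at the transition state, 0.36, and that of O5-C2, 0.31, are about the same. Among the bonds already present in the reactants, the same structure shows a bond order of 1.38 for C4-S8 at the transition state, a bond order of 2.47 for C6-C2 and a bond order of 1.16 for S8-O5. The two forming bonds have made 32% of their change in bond order on average, and the saddle point is early. The path has a single stage.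

On the question of electrons, partner B has given up 0.04 e of charge at the transition state, and partner A has taken up 0.04 e of charge at the transition state.

The cost of shaping the partners needs an energy scale. Here the level is ωB97M-V/def2-TZVP//B3LYP-D3(BJ)/def2-SVP in the gas phase, energies are told in electronic energy with zero-point energy and a barrier is measured from the separated molecules, save where something else is named. The electronic distortion energy of partner A at B3LYP-D3(BJ)/def2-SVP in the gas phase, 12.8 kcal/mol, is larger than that of partner B, 10.8 kcal/mol. The 12.8 kcal/mol of electronic energy to distort partner A, the 10.8 kcal/mol of electronic energy to distort partner B and the electronic interaction energy of -12.8 kcal/mol between them add up to the barrier of 10.8 kcal/mol in electronic energy above the separated molecules at B3LYP-D3(BJ)/def2-SVP in the gas phase.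

Turning to the height of the step as a whole, the calculation gives a barrier of 23.4 kcal/mol at ωB97M-V/def2-TZVP//B3LYP-D3(BJ)/def2-SVP in the gas phase, in electronic energy with zero-point energy, above the separated molecules. Where does the step end? Its balance is a -47.2 kcal/mol reaction energy at ωB97M-V/def2-TZVP//B3LYP-D3(BJ)/def2-SVP in the gas phase, in electronic energy with zero-point energy, between the separate, relaxed molecules of the two sides.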